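`Fc1cccc([C:8]([C:9]2=[C:7]([CH3:5])CCC2)=[O:4])c1>>Fc1cccc(/[C:8](=[C:9]2\CCC[C:7]2=[CH2:5])[OH:4])c1`

`CC(C)[C:8]([C:9]1=[C:7]([CH3:5])CCC1)=[O:4]>>CC(C)/[C:8](=[C:9]1\CCC[C:7]1=[CH2:5])[OH:4]`

Each of the two reactions drawn here, read from left to right, is a [1,5] sigmatropic shift of hydrogen from a methyl group, cis to the carbonyl group, to the oxygen of an enone or enal, giving a dienol.

What stays the same in the 3-fluorophenyl member and the isopropyl member is the working part of the molecule. Each reactant is a ketone built on a cyclopentene. That ring holds five carbons: two joined by the ring double bond and three plain methylene groups. The ring double bond runs between C7 and C9. C7 carries the methyl carbon C5, and C9 carries the carbonyl carbon C8, whose oxygen is O4. H5 is one of the three hydrogens on C5.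

The change is also the same in both reactions: the H5-C5 bond breaks and the H5-O4 bond forms. Along the chain between those two atoms, C5-C7 rises to a double bond, C7-C9 drops to a single bond, C9-C8 rises to a double bond, and C8-O4 drops to a single bond.

The one group that is changed is the other substituent on C8. The 3-fluorophenyl member has a benzene ring there, with fluorine meta to C8. The isopropyl member has a branched three-carbon group, attached through its central carbon. Each group is bonded directly to C8, an atom in the reacting chain, and the fluorine stands further off on its ring.

Each product is a dienol, with a methylene end at C5 on C7, a double bond from the ring carbon C9 out to C8, and a hydroxyl group made of O4 and H5 on C8.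

A barrier means, for both members, the height above the reactant at its lowest located minimum; both media use one set of geometries, optimised in the gas phase; every barrier below is an electronic energy at B3LYP-D3(BJ)/def2-SVP; a gap is called only where it is larger than 1.0 kcal/mol.

In the gas phase one finds a barrier of 28.1 kcal/mol for the 3-fluorophenyl member and of 29.2 kcal/mol for the isopropyl member; the gap is 1.1 kcal/mol, and the lower barrier is the 3-fluorophenyl member's.

The 3-fluorophenyl member's barrier stands at 28.8 kcal/mol and the isopropyl member's at 29.9 kcal/mol in a conductor-like polarizable continuum model of toluene: the two lie 1.1 kcal/mol apart, and the 3-fluorophenyl member has the lower barrier.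

The change from the gas phase to the conductor-like model of toluene moves the 3-fluorophenyl member's barrier by +0.7 kcal/mol and the isopropyl member's by +0.7 kcal/mol: taken as the isopropyl member's barrier less the 3-fluorophenyl member's, the gap is +1.1 kcal/mol before the change and after, the same to the tenth.

With 148 pairs of 120 reactions of this class counted, a barrier's move has a median size of 0.6 kcal/mol, a gap's move one of 0.1 kcal/mol, and eight of ten gaps move by no more than 0.2 kcal/mol; the order that is called in the gas phase, in 54 pairs, stands in the conductor-like model of toluene in 48, is turned round in none and is too close to call in 6; the class's count takes in this pair too.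

If a further pair of this class is in question, the estimate of the gap in the conductor-like model of toluene is the gap in the gas phase, to within 0.2 kcal/mol in eight cases of ten; against a gap's 0.1 kcal/mol, a barrier's own median move is 0.6 kcal/mol: twice as much or more; the 0.2 kcal/mol comes from the spread of the gaps' moves and says nothing of the error of the continuum model.

With 0.0 kcal/mol, the move of this pair's gap lies within the allowance of 0.2 kcal/mol; the pair's order holds: the 3-fluorophenyl member has the lower barrier in the gas phase and in the conductor-like model of toluene.

How often such an estimate holds was counted on some computed cases of the class; for further cases it may hold less often.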